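We start where any first look starts, with the two structures on the board: `Fc1cc(F)cc([S@:6]([CH2:2][CH:8]=[CH2:9])=[O:4])c1>>Fc1cc(F)cc([S:6][O:4][CH2:9][CH:8]=[CH2:2])c1`. The step drawn here, read from left to right, is a [2,3]-sigmatropic rearrangement of an allylic sulfoxide or selenoxide (the Mislow-Evans type). The forecaster thought at once of a single cyclic shift, with the allyl group moving from S6 to O4 and both partial bonds long in the same moment.

Let us follow that thought across the drawing. C2 carries the bond to sulfur that must break, C9 is the alkene end that takes up O4, the double bond moves from C9-C8 to C8-C2, and S6-O4 drops from a double to a single bond. The forecaster reasoned that the sulfinyl oxygen would be nucleophilic enough to attack C9. It reasoned that C2-S6 would be weak and polarized. The forecaster expected the two fluorines on the ring to pull electron density away from sulfur, and it reasoned that this should make sulfur a better leaving partner. Such a pull should ease the barrier. The forecaster reasoned from these points to a single figure for that barrier.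

On the shape of the saddle point, the forecaster argued that a cyclic shift of this kind should keep both partial bonds at comparable fractional order. It concluded that the transition state should be central. The forecaster expected C2-S6 to be stretched well past its normal length. C9-O4 should still be long at the saddle point.

Now we turn to the calculation, and we take the lengths one bond at a time. For the bond that breaks, the calculation has C2-S6 measuring 1.89 Å at the reactant end of the path and then C2-S6 measuring 2.48 Å at the transition state. The forecast of 2.35 Å for C2-S6 came out 0.13 Å too short, which counts as a hit.

Now the bond that forms. The optimised structure has C9-O4 measuring 2.16 Å. The forecast of 2.05 Å for C9-O4 came out 0.11 Å too short, which counts as a hit. The finished bond stands at C9-O4 measuring 1.44 Å at the product end of the path.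

We want one common measure for these bonds now, and here the charges are IAO charges and the bond orders are of Wiberg's kind, in the IAO basis, at B3LYP-D3(BJ)/def2-SVP. The saddle point carries C2-S6 with a bond order of 0.34 at the transition state and C9-O4 with a bond order of 0.30. Along the allyl chain, C8-C2 rises to a double bond and C9-C8 drops to a single bond. In the computed structure we find C8-C2 with a bond order of 1.45 and C9-C8 with a bond order of 1.51.

How far has each of the two main bonds come? C2-S6 has covered 58% of the way to its product bond order, and C9-O4 has covered 31% of the way to its product bond order. The two forming and breaking bonds have made 45% of their change in bond order on average, with a synchronicity of 0.71 at the transition state. As for the look of the saddle point, the blind forecast that the transition state would be central holds: this is a central transition state. The path has a single stage, and along the path C9-O4 lags behind C2-S6.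

What do the atoms of the new linkage carry? The calculation places 1.04 e on S6 at the reactant end of the path beside 0.72 e on S6 at the transition state. The oxygen partner has -0.86 e on O4 at the reactant end of the path and -0.70 e on O4 at the transition state. At the two ends of the allyl chain we write down -0.37 e on C2 at the reactant end of the path and -0.27 e on C2 at the transition state. The other end carries -0.26 e on C9 at the reactant end of the path and -0.17 e on C9 at the transition state.

The energy is the one question left on the board, and we fix its convention now: unless something else is named, an energy here is an electronic energy at ωB97M-V/def2-TZVP on geometries from B3LYP-D3(BJ)/def2-SVP in the gas phase, and a barrier is counted from the minimum at the reactant end of the path. For the overall step we find a reaction energy of -1.7 kcal/mol in electronic energy between the minima at the two ends of the path at ωB97M-V/def2-TZVP//B3LYP-D3(BJ)/def2-SVP in the gas phase. The climb to the saddle point comes out as a barrier of 23.3 kcal/mol in electronic energy above the minimum at the reactant end of the path at ωB97M-V/def2-TZVP//B3LYP-D3(BJ)/def2-SVP in the gas phase. The blind forecast of 21.0 kcal/mol for the barrier in electronic energy above the minimum at the reactant end of the path at ωB97M-V/def2-TZVP//B3LYP-D3(BJ)/def2-SVP in the gas phase came out 2.3 kcal/mol too low. By experiment, the equilibrium between an allylic sulfoxide and its sulfenate usually lies on the side of the sulfoxide.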